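Read from the drawing, the reaction is `[Cl:7][C:2][Cl:9].CC(C)(c1c(F)c(F)c(F)c(F)c1F)[C:3]#[CH:4]>>CC(C)(c1c(F)c(F)c(F)c(F)c1F)[C:3]1=[CH:4][C@:2]1([Cl:7])[Cl:9]`. Dichlorocarbene, `[Cl:7][C:2][Cl:9]`, supplies C2 with its two chlorines, Cl7 and Cl9. The alkyne `[CH:4]#[C:3]C(C)(C)c1c(F)c(F)c(F)c(F)c1F` supplies C3 and C4: C4 carries the terminal hydrogen, and C3 carries a quaternary carbon with two methyl groups and a pentafluorophenyl ring. Two bonds form, C2-C4 and C2-C3, and the product `CC(C)([C:3]1=[CH:4][C:2]1([Cl:7])[Cl:9])c1c(F)c(F)c(F)c(F)c1F` holds a three-membered ring with both chlorines on one carbon. The second member starts from `[CH:4]#[C:3]C(C)(C)C(F)(F)F`, where a trifluoromethyl group takes the place of the ring. The carbene stays the same. The changed group is attached to the quaternary carbon, one atom removed from C3, and no reacting atom carries it directly.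

From the structures alone, one would expect an electrophilic carbene to respond to the electron density of the triple bond. The forecaster reasoned that both groups would withdraw density from the alkyne. It judged that three fluorines on one carbon would pull harder than fluorines spread over a ring. The forecaster expected the pentafluorophenyl alkyne to stay marginally richer in electrons and that member to have the lower barrier. The forecaster reasoned that the effect would have to pass through a saturated carbon, and it expected that carbon to keep the gap between the members narrow.

For the energies, the level is ωB97M-V/def2-TZVP//B3LYP-D3(BJ)/def2-SVP in the gas phase and the energies are given in electronic energy, unless something else is named; a barrier is counted from the separated molecules. Now the barriers. The blind forecast that the pentafluorophenyl member would have the lower barrier holds: the barrier in electronic energy above the separated molecules at ωB97M-V/def2-TZVP//B3LYP-D3(BJ)/def2-SVP in the gas phase for the pentafluorophenyl member, 0.8 kcal/mol, is lower than that for the trifluoromethyl member, 3.1 kcal/mol. Across the pair, the barrier in electronic energy above the separated molecules at ωB97M-V/def2-TZVP//B3LYP-D3(BJ)/def2-SVP in the gas phase of the pentafluorophenyl member lies 2.3 kcal/mol below that of the trifluoromethyl member. As for the size of that gap, the blind forecast of 1.3 kcal/mol for the gap by which the pentafluorophenyl member would lie below the other, both barriers taken in electronic energy above the separated molecules at ωB97M-V/def2-TZVP//B3LYP-D3(BJ)/def2-SVP in the gas phase, came out 1.0 kcal/mol too small, which counts as a hit.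

The transition states come next, and with them the two bonds that close the ring, C2-C4 and C2-C3, along with C4-C3, drawn triple in the alkyne and double in the product. The bond orders are of Wiberg's kind, in the IAO basis and the charges are IAO charges, at B3LYP-D3(BJ)/def2-SVP. The transition state is early in both members. Set side by side, the two members are about the same in the mean share of their change in bond order that the two forming bonds have made, the charge on C2, the charge on C4, the charge on C3 and the synchronicity, all at the transition state.

The step ends at the ring-closed products, and there the reaction energy in electronic energy between the separate, relaxed molecules of the two sides at ωB97M-V/def2-TZVP//B3LYP-D3(BJ)/def2-SVP in the gas phase for the trifluoromethyl member, -68.4 kcal/mol, and that for the pentafluorophenyl member, -69.3 kcal/mol, are about the same. Finally, with the method that supplied the geometries, the barrier in electronic energy above the separated molecules at B3LYP-D3(BJ)/def2-SVP in the gas phase for the trifluoromethyl member, -1.9 kcal/mol, is higher than that for the pentafluorophenyl member, -4.7 kcal/mol.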